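`[BH3-:6][NH3+:3].C[C:4](C)=[N:9]c1c(F)c(F)c(F)c(F)c1F>>[BH2:6][NH2:3].C[CH:4](C)[NH:9]c1c(F)c(F)c(F)c(F)c1F`

`[BH3-:6][NH3+:3].C[C:4](C)=[N:9]c1ccccc1F>>[BH2:6][NH2:3].C[CH:4](C)[NH:9]c1ccccc1F`

The two reactions drawn here belong to one class: read from left to right, each is a transfer of two hydrogens from an amine borane to an imine.

The single change between the two structures is the aryl group on N9: the pentafluorophenyl member carries a pentafluorophenyl ring there, the 2-fluorophenyl member a 2-fluorophenyl ring. In the pentafluorophenyl ring, each of the five carbons other than the one bound to N9 bears a fluorine. In the 2-fluorophenyl ring, one fluorine stands on a carbon next to the one bound to N9, and the four remaining ring carbons bear hydrogen. Everything else in the drawings is common to the two members. The amine borane has a bond between B6 and N3; B6 carries three hydrogens, among them H6, and N3 carries three, among them H3. In the imine, C4 bears two methyl groups and is doubly bonded to N9. In each reaction two bonds form, H3-N9 and H6-C4, and two break, H3-N3 and B6-H6: H3 passes from N3 to N9, and H6 passes from B6 to C4. C4-N9 drops to a single bond. The changed group is attached directly to a reacting atom, N9, which takes the new bond to the former H3. Each reaction gives two products. One is a secondary amine, in which C4 carries the former H6 and the two methyl groups, and N9 carries the former H3 and the aryl group. The other is the same for the two members, with two hydrogens left on B6 and two on N3.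

One set of geometries, from B3LYP-D3(BJ)/def2-SVP, serves both kinds of energy, and the harmonic frequencies come from there too; for either member a barrier is the height above the separated molecules; the level and the medium stay the same throughout: B3LYP-D3(BJ)/def2-SVP, in the gas phase; at 1.0 kcal/mol or less a gap counts as too close to call; a free energy here means 298.15 K and an ideal gas at 1 atm for every molecule; two freely moving molecules have become one body at the saddle point, which trades translation and rotation for vibration, and the free energy counts this trade where the electronic energy does not.

The pentafluorophenyl member's barrier stands at 2.4 kcal/mol and the 2-fluorophenyl member's at 4.8 kcal/mol in electronic energy; between the two lies a gap of 2.4 kcal/mol, the pentafluorophenyl member being the lower.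

In free energy, the pentafluorophenyl member has a barrier of 13.9 kcal/mol and the 2-fluorophenyl member one of 15.6 kcal/mol, a gap of 1.7 kcal/mol with the pentafluorophenyl member as the lower.

Between electronic energy and free energy the two barriers move by +11.5 kcal/mol (the pentafluorophenyl member) and +10.8 kcal/mol (the 2-fluorophenyl member); with its sign, as the 2-fluorophenyl member's barrier less the pentafluorophenyl member's, the gap reads +2.4 kcal/mol and then +1.7 kcal/mol: a move of 0.7 kcal/mol.

With 77 pairs of 79 reactions of this class counted, a barrier's move has a median size of 10.5 kcal/mol, a gap's move one of 0.6 kcal/mol, and eight of ten gaps move by no more than 1.1 kcal/mol; of the 45 pairs whose gap is called in electronic energy, the order in free energy is the same in 33, the reverse in none and too close to call in 12; the count takes in this pair too.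

Turning to a further pair of the class, carry the gap over from electronic energy to free energy unchanged and allow 1.1 kcal/mol, which covers eight cases of ten; the barriers themselves move at least twice as far: 10.5 kcal/mol in the median against 0.6 kcal/mol; these numbers are on the change of the kind of energy alone, not on how true the harmonic treatment is.

For this pair the gap's move is 0.7 kcal/mol: within the 1.1 kcal/mol that covers eight cases of ten; the pentafluorophenyl member has the lower barrier in electronic energy and in free energy alike: the order holds.

How often such an estimate holds was counted on some computed cases of the class; for further cases it may hold less often.

Outside that comparison, on the same geometries, the more reliable ωB97M-V/def2-TZVP gives electronic barriers of 11.2 kcal/mol for the pentafluorophenyl member and 13.3 kcal/mol for the 2-fluorophenyl member.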